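`C[N+:9](=[CH2:1])[C-:3](C#N)[CH:7]=[O:4]`

Across four ring closures that differ in the group on C7 alone, which quantity changes from member to member along with the barrier? The four reactions share everything except that one group, and the shared part is best read off the structures.

Take the hydrogen member as written: `C[N+:9](=[CH2:1])[C-:3](C#N)[CH:7]=[O:4]>>C[N:9]1[CH2:1][O:4][CH:7]=[C:3]1C#N`. The reactant `[CH2:1]=[N+:9](C)[C-:3](C#N)[CH:7]=[O:4]` is an open chain. Its methylene end, C1, is doubly bonded to N9, which carries a formal positive charge and a methyl group. N9 is bonded to C3, which carries a formal negative charge and a cyano group. C3 is bonded to C7, and C7 is doubly bonded to O4. Read from end to end, the reacting chain runs C1, N9, C3, C7, O4.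

The product `C[N:9]1[CH2:1][O:4][CH:7]=[C:3]1C#N` as drawn holds a five-membered ring with one nitrogen and one oxygen in it. The two ends of the chain have met: C1-O4 is the new bond. Three further bonds change in the drawn structures. C3-C7 rises to a double bond, N9-C1 drops to a single bond, and C7-O4 drops to a single bond. In the ring, O4 stands between C1 and C7, and N9 stands between C1 and C3. Both formal charges are gone from the product as drawn. The cyano group stays on C3 and the methyl group stays on N9. No atom leaves and none arrives, and each reactant and its product are isomers.

What differs is the group on C7. In `[CH2:1]=[N+:9](C)[C-:3](C#N)[CH:7]=[O:4]` that atom carries hydrogen, in `[CH2:1]=[N+:9](C)[C-:3](C#N)[C:7](=[O:4])C(F)(F)F` a trifluoromethyl group, in `[CH2:1]=[N+:9](C)[C-:3](C#N)[C:7](C)=[O:4]` a methyl group, and in `[CH2:1]=[N+:9](C)[C-:3](C#N)[C:7](=[O:4])C(C)(C)C` a tert-butyl group. The group therefore stands on a reacting atom: C7 belongs to both C3-C7 and C7-O4, and it is bonded directly to O4, the atom that takes up the new bond. In every product the group lies outside the ring, on a ring carbon. The atom that takes up the new bond and the place of the group are shared by all four.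

As drawn, the members fall into two sets by the atom attached to C7: hydrogen in one member, carbon in the other three. Among those three, the attached carbon carries three fluorines in the trifluoromethyl member, three hydrogens in the methyl member and three further carbons in the tert-butyl member. How high is the barrier in each? Does the member with hydrogen on C7 stand apart from the three with carbon there, or do those three separate among themselves?

For the energies, what follows is electronic energy at ωB97M-V/def2-TZVP on geometries from B3LYP-D3(BJ)/def2-SVP in the gas phase wherever nothing else is named, with each barrier counted from the reactant at its lowest located minimum. Two members that differ in the atom attached to C7 make one pair: the barrier in electronic energy above the reactant at its lowest located minimum at ωB97M-V/def2-TZVP//B3LYP-D3(BJ)/def2-SVP in the gas phase for the hydrogen member, 8.6 kcal/mol, and that for the trifluoromethyl member, 9.0 kcal/mol, are about the same. The two members whose attached carbon bears neither fluorine nor any other new element make another pair: the barrier in electronic energy above the reactant at its lowest located minimum at ωB97M-V/def2-TZVP//B3LYP-D3(BJ)/def2-SVP in the gas phase for the tert-butyl member, 6.4 kcal/mol, is lower than that for the methyl member, 7.6 kcal/mol. Over all four, the calculation finds a range of 2.6 kcal/mol between the lowest and the highest value of the barrier in electronic energy above the reactant at its lowest located minimum at ωB97M-V/def2-TZVP//B3LYP-D3(BJ)/def2-SVP in the gas phase in the series.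

Next comes the saddle point itself. By bond order is meant the Wiberg bond order in the IAO basis, at B3LYP-D3(BJ)/def2-SVP. How far has the new bond C1-O4 come there? The transition state is early in all four members. For the new bond, C1-O4 stands at 36% of its change in bond order at the transition state of the hydrogen member, and C1-O4 stands at 36% of its change in bond order at the transition state of the trifluoromethyl member. In the remaining pair, C1-O4 stands at 34% of its change in bond order at the transition state of the methyl member, and C1-O4 stands at 34% of its change in bond order at the transition state of the tert-butyl member.

The same bond can also be read as a distance between its two atoms. The optimised structures have C1-O4 measuring 2.01 Å at the transition state of the hydrogen member and C1-O4 measuring 2.00 Å at the transition state of the trifluoromethyl member. Those of the remaining pair have C1-O4 measuring 2.05 Å at the transition state of the methyl member and C1-O4 measuring 2.03 Å at the transition state of the tert-butyl member.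

What does the whole step, from open reactant to ring, deliver in each member? In rising order of the reaction energy in electronic energy between the separate, relaxed molecules of the two sides at ωB97M-V/def2-TZVP//B3LYP-D3(BJ)/def2-SVP in the gas phase: the tert-butyl member, -10.4 kcal/mol, and the methyl member, -9.5 kcal/mol, about the same; the hydrogen member, -7.3 kcal/mol, and the trifluoromethyl member, -6.4 kcal/mol, about the same. Does the reaction energy go along with the barrier here?

Among the four members, in every pair that differs in both, the lower barrier in electronic energy above the reactant at its lowest located minimum at ωB97M-V/def2-TZVP//B3LYP-D3(BJ)/def2-SVP in the gas phase goes with the lower reaction energy between the separate, relaxed molecules of the two sides; in one further pair the barrier differs though the reaction energy does not.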